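`C/[CH:8]=[CH:1]\[CH:3]=[CH2:4].N#Cc1cccc([CH:7]=[O:6])c1`

Let us start with the ring of atoms in which the bonds change: at the saddle point it holds six atoms, C8, C1, C3, C4, O6 and C7, and the transition state is exo. The reaction as drawn is `C/[CH:8]=[CH:1]\[CH:3]=[CH2:4].N#Cc1cccc([CH:7]=[O:6])c1>>C[C@H:8]1[CH:1]=[CH:3][CH2:4][O:6][C@H:7]1c1cccc(C#N)c1`. On the left, C8 carries a methyl group and C7 carries the aromatic ring with its cyano group. Two bonds form, C8-C7 and C4-O6. C8-C1 drops to a single bond, C3-C4 drops to a single bond, C7-O6 drops to a single bond, and C1-C3 rises to a double bond. As drawn, from left to right, this step is a hetero-Diels-Alder reaction of a diene with a heterodienophile.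

We find the saddle point and the minima on both sides by optimisation at B3LYP-D3(BJ)/def2-SVP. Every other level on our board is a single point on those structures. How high is the barrier, and how far does the number differ from one level to the next?

One convention goes on the board now: what follows is electronic energy at B3LYP-D3(BJ)/def2-SVP in the gas phase, with each barrier counted from the separated molecules, wherever nothing else is named.

We begin with the dispersion term: at B3LYP-D3(BJ)/def2-SVP, in electronic energy, the D3(BJ) dispersion term lowers the barrier, counted from the separated molecules, by 10.6 kcal/mol. Next we swap the basis set and leave out the dispersion term: going from B3LYP-D3(BJ)/def2-SVP to B3LYP/6-31G(d)//B3LYP-D3(BJ)/def2-SVP, in electronic energy in the gas phase, raises the barrier, counted from the separated molecules, by 9.8 kcal/mol. Keeping that basis set, we turn to another functional: going from B3LYP-D3(BJ)/def2-SVP to M06-2X/6-31G(d)//B3LYP-D3(BJ)/def2-SVP, in electronic energy in the gas phase, raises the barrier, counted from the separated molecules, by 1.6 kcal/mol. A further functional arrives with a further basis set: going from B3LYP-D3(BJ)/def2-SVP to PBE0-D3(BJ)/def2-TZVP//B3LYP-D3(BJ)/def2-SVP, in electronic energy in the gas phase, moves the barrier, counted from the separated molecules, by 0.5 kcal/mol: the two values count as about the same. The last functional on our board shares that basis set: going from B3LYP-D3(BJ)/def2-SVP to ωB97M-V/def2-TZVP//B3LYP-D3(BJ)/def2-SVP, in electronic energy in the gas phase, raises the barrier, counted from the separated molecules, by 5.4 kcal/mol.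

What are the barriers themselves, in the same order? Our starting point is a barrier of 25.0 kcal/mol in electronic energy above the separated molecules at B3LYP-D3(BJ)/def2-SVP in the gas phase. Leaving out the dispersion term, we write down a barrier of 35.6 kcal/mol in electronic energy above the separated molecules at B3LYP/def2-SVP//B3LYP-D3(BJ)/def2-SVP in the gas phase. The swap of basis set gives a barrier of 34.8 kcal/mol in electronic energy above the separated molecules at B3LYP/6-31G(d)//B3LYP-D3(BJ)/def2-SVP in the gas phase. Beside it we write a barrier of 26.6 kcal/mol in electronic energy above the separated molecules at M06-2X/6-31G(d)//B3LYP-D3(BJ)/def2-SVP in the gas phase. The next entry is a barrier of 25.5 kcal/mol in electronic energy above the separated molecules at PBE0-D3(BJ)/def2-TZVP//B3LYP-D3(BJ)/def2-SVP in the gas phase. The column closes with a barrier of 30.4 kcal/mol in electronic energy above the separated molecules at ωB97M-V/def2-TZVP//B3LYP-D3(BJ)/def2-SVP in the gas phase.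

Now the reaction energies, from the reactants to the ring of the product. We open this column with a reaction energy of -23.2 kcal/mol in electronic energy between the separate, relaxed molecules of the two sides at B3LYP-D3(BJ)/def2-SVP in the gas phase. Its neighbour is a reaction energy of -14.8 kcal/mol in electronic energy between the separate, relaxed molecules of the two sides at B3LYP/def2-SVP//B3LYP-D3(BJ)/def2-SVP in the gas phase. The swap of basis set gives a reaction energy of -14.6 kcal/mol in electronic energy between the separate, relaxed molecules of the two sides at B3LYP/6-31G(d)//B3LYP-D3(BJ)/def2-SVP in the gas phase. Beside it we write a reaction energy of -30.6 kcal/mol in electronic energy between the separate, relaxed molecules of the two sides at M06-2X/6-31G(d)//B3LYP-D3(BJ)/def2-SVP in the gas phase. The next entry is a reaction energy of -27.0 kcal/mol in electronic energy between the separate, relaxed molecules of the two sides at PBE0-D3(BJ)/def2-TZVP//B3LYP-D3(BJ)/def2-SVP in the gas phase. The board ends with a reaction energy of -25.7 kcal/mol in electronic energy between the separate, relaxed molecules of the two sides at ωB97M-V/def2-TZVP//B3LYP-D3(BJ)/def2-SVP in the gas phase.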